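The bonds stay as they are on both sides of this step. Every atom keeps its neighbours. Start and end share one drawing, and I only need to follow where the groups go.

Here is the molecule: `c1c(cccc1)COc1[c:3]([NH:5][C:6]([c:4]2cnc3n(c2=[O:1])cccc3)=[O:7])[n:8]ccc1`.

What happens here is a rotation about the bond from carbon to nitrogen in an N-aryl amide.

I name the parts. The bond that turns is C6-N5. C6 holds O7 and C4. C4 sits in a fused bicyclic ring system, and that system carries its own carbonyl oxygen, O1, on the carbon beside C4. N5 holds H5 and C3. C3 sits in a pyridine ring, between the ring nitrogen N8 and the carbon that bears the benzyloxy group. I leave the benzyl end aside; it sits away from the turning bond. Turning about C6-N5 carries H5 and C3 around together, while O7 and C4 stay with the other half.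

The origin of both geometries and energies is a neural network potential named OrbMol v2.

The drawing leaves things open, and I put them as questions. Which group faces O7 when the turn begins, and which when it ends? How far do the dihedral angles travel? Does C6-N5 stretch on the way up? Does N5 stay in one plane with its neighbours at the top? What becomes of the contact between H5 and O1? How tall is the barrier, and does the end sit above the start?

I take the shape first. At the outset C3 stands on the side of O7, and at the finish H5 does. At the outset the dihedral angle O7-C6-N5-H5 is about 175°, at the top 119°, at the finish about 15°. The torsion angle O7-C6-N5-C3 reads -112° at the top, against about 0° at the outset and about -165° at the finish. At the top C3 and H5 straddle the carbonyl plane and lean away from O7.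

Next I look at the bonds. C6-N5 is 1.37 Å at the outset, 1.44 Å at the top and 1.38 Å at the finish. C6-O7 is 1.21 Å at the outset, 1.20 Å at the top and 1.22 Å at the finish. At the top C6-C4 measures 1.49 Å; it is 1.51 Å at the outset and 1.49 Å at the finish.

I read on. The angle sum at N5 moves from 360° through about 340° at the top to 360°. The twist about N5-C3 (zero when flat) moves from about 10° through about 20° at the top to about 20°.

Now the contact from my list. H5···O1 is 1.9 Å at the outset, 2.4 Å at the top and 3.8 Å at the finish.

With the shape read, I turn to where the numbers come from.

OrbMol v2 was fitted to ωB97M-V in def2-TZVPD.

Now the energies.

The zero is the starting form, in gas-phase electronic energy.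

I take the climb first: the molecule faces an 11.8 kcal/mol barrier.

The barrier rests on one starting conformer.

The end lies 2.6 kcal/mol above the start. The same top gives a barrier of 9.2 kcal/mol for the way back.

Only one of the two paths over the top was calculated.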